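`[CH:3]#[N+:1][CH2-:4].COC(=O)OC[C:8]#[CH:5]>>COC(=O)OC[C:8]1=[CH:5][CH2:4][N:1]=[CH:3]1`

`c1ccc([C:3]#[N+:1][CH2-:4])cc1.COC(=O)OC[C:8]#[CH:5]>>COC(=O)OC[C:8]1=[CH:5][CH2:4][N:1]=[C:3]1c1ccccc1`

Each of the two reactions drawn here, read from left to right, is a 1,3-dipolar cycloaddition of a nitrile ylide to an alkyne.

The single change between the two structures stands on C3: the hydrogen member carries a hydrogen atom there, and the phenyl member a phenyl ring. In each ylide, C3 is joined by a triple bond to N1, which bears a formal positive charge. N1 is joined in turn to C4, a methylene carbon with a formal negative charge. The partner is identical in both members: a terminal alkyne in which C5 bears one hydrogen atom and is triply bonded to C8. C8 bears a methylene group, and the oxygen on that methylene group belongs to a methyl carbonate. Two bonds form in each reaction, C3-C8 and C4-C5, and no bond breaks as drawn. The triple bond C8-C5 of the alkyne stands as a double bond in the products. C3 gains a bond, so the varied group sits directly on a reacting atom. Each product is a five-membered ring that contains one nitrogen atom and two double bonds, one between nitrogen and carbon and one between two carbons. On that ring, C8 keeps the methyl carbonate side chain, C5 keeps its hydrogen atom, and C4 remains a methylene carbon.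

No lower barrier is named where the two lie within 1.0 kcal/mol; for either member a barrier is the height above the separated molecules; electronic energy and the gas phase apply to every barrier here; the geometries come from B3LYP-D3(BJ)/def2-SVP for both levels.

At M06-2X/def2-TZVP, the hydrogen member has a barrier of 6.2 kcal/mol and the phenyl member one of 4.5 kcal/mol, a gap of 1.7 kcal/mol with the phenyl member as the lower.

The barriers at ωB97M-V/def2-TZVP are 5.8 kcal/mol for the hydrogen member and 4.0 kcal/mol for the phenyl member; the phenyl member's is the lower by 1.8 kcal/mol.

The barriers move by -0.4 kcal/mol for the hydrogen member and by -0.5 kcal/mol for the phenyl member between M06-2X/def2-TZVP and ωB97M-V/def2-TZVP; the gap between the two, counted as the phenyl member's barrier less the hydrogen member's, changes from -1.7 kcal/mol to -1.8 kcal/mol, by 0.1 kcal/mol.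

Among 218 counted pairs that 239 reactions of the class form, a gap moves by 0.2 kcal/mol in the median where a barrier moves by 0.4 kcal/mol (sizes alone), and by 0.3 kcal/mol or less in eight pairs of ten; 131 of the pairs have a gap that is called at M06-2X/def2-TZVP: at ωB97M-V/def2-TZVP the order is kept in 126 of these, turned round in none and too close to call in 5; this pair is one of those counted.

Should a further pair of this class come up, what the gap is at M06-2X/def2-TZVP serves as the estimate at ωB97M-V/def2-TZVP, and eight of ten stay within 0.3 kcal/mol of that; against a gap's 0.2 kcal/mol, a barrier's own median move is 0.4 kcal/mol: twice as much or more; what is counted is what the change of level does to a pair's gap, not the error of either level.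

Here the gap moves by 0.1 kcal/mol, which is within the allowance of 0.3 kcal/mol; and the order stands: the lower barrier is the phenyl member's at M06-2X/def2-TZVP and at ωB97M-V/def2-TZVP.

How often such an estimate holds was counted on some computed cases of the class; for further cases it may hold less often.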